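The groups on the reacting atoms can be read straight from the drawing, where a cyano group and a formyl group share one nitrogen: `N#[C:6][NH:9][CH:2]=[O:7]>>[H]/[N:9]=[CH:2]/[O:7][C:6]#N`. A class here gathers steps in which the same bonds change; in this step a carbon-oxygen bond forms, a carbon-nitrogen bond breaks, a carbon-nitrogen single bond becomes a double bond and a carbon-oxygen double bond becomes a single bond; its fellow members are steps that start from one molecule, from two public data sets, recomputed here. In the steps of one class the same bonds change and the same ones share an atom; the members have at most 10 non-hydrogen atoms.

As a whole molecule, the reactant is a formamide with a cyano substituent. N9 bears one hydrogen beside C2 and C6, and C2 bears one hydrogen and the doubly bonded O7. C6 is the nitrile carbon: its remaining bond, a triple one, goes to an unlabelled nitrogen. O7 stands two bonds from N9 and three from C6, along the chain through C2. The step takes the cyano group from nitrogen to oxygen. C6-O7 forms and N9-C6 breaks. N9-C2 rises to a double bond, and C2-O7 drops to a single bond. At the saddle point C6, O7, C2 and N9 form a ring of four atoms. The bond that forms and the bond that breaks share C6, and the two bonds whose order changes share C2. The product is an imine whose carbon bears the cyanate oxygen: N9 now has its hydrogen and the double bond to C2, and O7 bridges C2 and C6.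

One level throughout, B3LYP-D3(BJ)/def2-SVP, geometries and harmonic frequencies included; 298.15 K, an ideal gas at 1 atm; in this class one molecule passes through the saddle point; each barrier is taken from the minimum at the reactant end of the path. Zero-point energy, thermal enthalpy and entropy all change on the way up; the first two changes, and minus the temperature times the third, make the electronic barrier a free energy of activation. The electronic barrier of this step, 60.2 kcal/mol, becomes 59.7 kcal/mol in free energy: the correction amounts to -0.5 kcal/mol. The class is counted over 111 steps: their median correction is -2.3 kcal/mol, and four in five of them fall between -3.1 kcal/mol and -1.1 kcal/mol; the step told here lies over that range. For a further step of the class: its electronic barrier less 2.3 kcal/mol, margin 1.2 kcal/mol: enough in at least four of five counted steps. For this step the median correction gives 57.9 kcal/mol, the computed barrier 59.7 kcal/mol: a gap of 1.8 kcal/mol, outside the margin.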